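`COCc1cc(C)[c:9]([N:6]=[N+:1]=[N-:7])[n:3]c1`

In the drawn reactant the azide group hangs on C9 through N6, and C9 is the pyridine carbon next to the ring nitrogen N3. The other neighbour of C9 carries a methyl group, and a methoxymethyl group stands on a remote ring carbon. The step as drawn is `COCc1cc(C)[c:9]([N:6]=[N+:1]=[N-:7])[n:3]c1>>COCc1cc(C)[c:9]2[n:3](c1)[n:7][n:1][n:6]2`. The step drawn here, read from left to right, is an azide-tetrazole ring closure. N3-N7 is the one new bond, joining the ring nitrogen to the azide terminus, and no bond is drawn as broken. The product carries a five-membered ring fused to the pyridine.

From these structures the forecaster reasoned that the lone pair on N3 would attack N7. The energy cost was expected to come from the pyridine ring giving up some aromatic character. The forecaster argued that the methyl group would push the azide chain toward N3. The forecaster thought that the methoxymethyl group would make N3 a somewhat better nucleophile. Both effects were expected to lower the barrier a little. At the saddle point the forming bond was expected to be long and the azide nearly linear, since the product should be reached downhill.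

Bond orders are Wiberg bond orders in the IAO basis and charges are IAO charges, at B3LYP-D3(BJ)/def2-SVP. The calculated transition state has an N3-N7 distance of 2.00 Å at the transition state and a bond order of 0.44 for N3-N7. For the length of the forming bond, the forecast of 1.95 Å for N3-N7 was 0.05 Å too short, which counts as a hit. N3-N7 has covered 36% of the way to its product bond order. Elsewhere in the closing ring the structure shows a bond order of 2.10 for N1-N7 and a bond order of 1.17 for C9-N6. The saddle point is early, and along the path the bonds change in one stage.

How high is the climb to this point? What follows is electronic energy with zero-point energy at ωB97M-V/def2-TZVP on geometries from B3LYP-D3(BJ)/def2-SVP in the gas phase, with each barrier counted from the reactant at its lowest located minimum, wherever nothing else is named. The calculation arrives at an 18.8 kcal/mol barrier at ωB97M-V/def2-TZVP//B3LYP-D3(BJ)/def2-SVP in the gas phase, in electronic energy with zero-point energy, above the reactant at its lowest located minimum. The blind forecast of 21.0 kcal/mol for the barrier in electronic energy with zero-point energy above the reactant at its lowest located minimum at ωB97M-V/def2-TZVP//B3LYP-D3(BJ)/def2-SVP in the gas phase was 2.2 kcal/mol too high. The step ends with a -5.2 kcal/mol reaction energy at ωB97M-V/def2-TZVP//B3LYP-D3(BJ)/def2-SVP in the gas phase, in electronic energy with zero-point energy, between the reactant and the product, each at its lowest located minimum.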